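`[CH2:8]=[CH:4][CH:9]=[CH2:3].COC(=O)[C:5](Cl)=[CH2:7]`

A student asks: if the fluorine on C5 of this unsaturated ester is swapped for chlorine, what happens to the barrier of its addition to the diene?

Start with the drawings. The chloro member joins the diene `[CH2:8]=[CH:4][CH:9]=[CH2:3]` to `[CH2:7]=[C:5](Cl)C(=O)OC`, and the fluoro member joins the same diene to `[CH2:7]=[C:5](F)C(=O)OC`. In both dienophiles C5 carries the ester group and the halogen, while C7 is a plain methylene end. The diene offers its two methylene ends, C3 and C8. C8-C7 forms and C3-C5 forms, so a new ring of six carbons closes. C4-C9 rises to a double bond, while C8-C4, C9-C3 and C7-C5 each drop to a single bond. The one change therefore sits directly on an atom that gains a bond. For the chloro member the reacting atoms form a ring of six, endo and with the ester carbonyl s-cis to the C7-C5 double bond; for the fluoro member they form a ring of six, endo and with the ester carbonyl s-cis to that bond.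

What would one expect from the structures alone? The forecaster reasoned that both halogens would help the ester group lower the empty orbital of the dienophile. It reasoned that fluorine would push that orbital back up by donating into the double bond. The forecaster expected chlorine to keep the orbital lower and leave C5 more welcoming to C3. The forecaster thought that fluorine should regain some ground as C5 turns tetrahedral. The forecaster concluded that the chloro member should have the lower barrier, and that the regained ground should offset only part of the orbital effect.

Energies need a convention: barriers are counted from the separated molecules; unless something else is named they are given in electronic energy, in the gas phase, at ωB97M-V/def2-TZVP//B3LYP-D3(BJ)/def2-SVP. On the direction of the change, the blind forecast that the chloro member would have the lower barrier holds: the barrier in electronic energy above the separated molecules at ωB97M-V/def2-TZVP//B3LYP-D3(BJ)/def2-SVP in the gas phase for the fluoro member, 18.9 kcal/mol, is higher than that for the chloro member, 17.2 kcal/mol. The blind forecast of 1.3 kcal/mol for the gap by which the chloro member would lie below the other, both barriers taken in electronic energy above the separated molecules at ωB97M-V/def2-TZVP//B3LYP-D3(BJ)/def2-SVP in the gas phase, came out 0.4 kcal/mol too small, which counts as a hit. Put as a single difference, the barrier in electronic energy above the separated molecules at ωB97M-V/def2-TZVP//B3LYP-D3(BJ)/def2-SVP in the gas phase of the chloro member lies 1.7 kcal/mol below that of the fluoro member.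

Now take the two transition states, one new bond at a time. The halogen stands on C5. The bond to ask about next is C3-C5, the new bond at that atom. C3-C5 at the transition state of the fluoro member, 2.44 Å, is shorter than that bond at the transition state of the chloro member, 2.53 Å. The other new bond is C8-C7, at the methylene end of the dienophile. C8-C7 at the transition state of the fluoro member, 2.10 Å, is longer than that bond at the transition state of the chloro member, 2.05 Å.

How far has each bond come within its own member? That question needs a second convention: bond orders are Wiberg bond orders in the IAO basis, at B3LYP-D3(BJ)/def2-SVP. At the transition state of the chloro member, C3-C5 is less advanced than C8-C7, and at the transition state of the fluoro member, C8-C7 is further along than C3-C5. The two members are about the same in the share of its change in bond order that C8-C7 has made and the share of its change in bond order that C3-C5 has made, all at the transition state. The transition state is early in both members.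

Each addition ends in its ring product, `COC(=O)[C@]1(Cl)CC=CCC1` for the chloro member and `COC(=O)[C@@]1(F)CC=CCC1` for the fluoro member. At that end of the step, the reaction energy in electronic energy between the separate, relaxed molecules of the two sides at ωB97M-V/def2-TZVP//B3LYP-D3(BJ)/def2-SVP in the gas phase for the fluoro member, -49.0 kcal/mol, and that for the chloro member, -49.5 kcal/mol, are about the same.

And the C3-C5 distance at the transition state, how does it go with the barrier?

In this pair the lower barrier in electronic energy above the separated molecules at ωB97M-V/def2-TZVP//B3LYP-D3(BJ)/def2-SVP in the gas phase goes with the longer C3-C5 distance at the transition state.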